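A: On both sides of the step the skeleton stays the same: every atom keeps its bonded partners, the ring system stays intact, and the drawing serves for start and end alike. `N([C@H](C)c1ccccc1)C(c1c2c(n(n1)-c1ccc(Cl)cc1Cl)/C(=C/c1ccc(OC)cc1)[CH2:4][N:3]([CH2:2]2)[C:5](=[O:6])[CH2:1]N)=O`

B: I see a pyrazole fused to a six-membered ring. The pyrazole nitrogen carries a dichlorophenyl group, and a pyrazole carbon carries a secondary amide with a phenylethyl group on its nitrogen. A methoxyphenyl group hangs from an exocyclic alkene on the six-membered ring. Which part moves?

A: What happens here is a rotation about the bond from carbon to nitrogen of a tertiary amide.

B: Then C5-N3 is the axis. What sits on each end?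

A: N3 belongs to the six-membered ring and holds the methylenes C2 and C4. C2 joins the pyrazole, and C4 joins the alkene carbon. C5 bears O6 and the methylene C1, which carries a primary amine.

B: The drawing leaves several questions open. Which ring methylene faces O6, how does the axis respond, and what does N3 do on the way?

A: Behind both energies and geometries stands a neural network potential, OrbMol v2. The side of O6 is held by C4 before the turn and by C2 after the turn. At the saddle point C4 and C2 straddle the carbonyl plane and lean toward O6. At the transition state the torsion O6-C5-N3-C4 comes to 64°; it is about 0° before the turn and about -165° after the turn. The torsion O6-C5-N3-C2 is about 180° before the turn, -61° in the transition state and about -10° after the turn.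

B: And the bonds around the axis?

A: Before the turn C5-N3 is 1.36 Å, at the transition state 1.44 Å, after the turn 1.37 Å. At the transition state C5-O6 is 1.20 Å; it is 1.22 Å before the turn and 1.22 Å after the turn. Before the turn C5-C1 is 1.53 Å, at the transition state 1.51 Å, after the turn 1.53 Å.

B: What shape does N3 take?

A: The angle sum at N3 reads about 335° at the saddle point, against 360° before the turn and 355° after the turn.

B: What does the crossing cost?

A: The measure is gas-phase electronic energy, from the starting form, except where stated. The turn costs a 15.0 kcal/mol barrier in electronic energy and carries a free energy barrier of 14.8 kcal/mol at 298 K and one atmosphere (low modes treated after Grimme). The barrier rests on one initial conformer.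

B: Which form ends lower?

A: End minus start is 0.0 kcal/mol in electronic energy, too little to call one the lower. The free energy of the step at 298 K comes to 0.3 kcal/mol.

B: How many ways over the top were followed?

A: Just one of the two ways over the top was followed.

B: What stands behind these energies?

A: OrbMol v2 approximates ωB97M-V/def2-TZVPD.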